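How high is the barrier when this nitrone meets this alkene, and how far does the number differ from one setting to another?

Start with the bonds in `C=CC[N+:5](=[CH2:1])[O-:4].C[C:2](C)=[CH2:6]>>C=CC[N:5]1[CH2:1][C:2](C)(C)[CH2:6][O:4]1`: C1-C2 and O4-C6 are the new bonds, while C1-N5 and C2-C6 each drop to a single bond. Now look at the partners one at a time. The nitrone `C=CC[N+:5](=[CH2:1])[O-:4]` carries a formal plus charge on N5 and a formal minus charge on O4. N5 holds three groups: C1 by a double bond, O4 by a single bond, and an allyl group by a single bond. That gives a three-atom unit, C1, N5 and O4, with C1 and O4 as its two ends. The alkene `[CH2:6]=[C:2](C)C` has its double bond between C2, which carries two methyl groups, and C6, a methylene end.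

Each end of the three-atom unit pairs with one end of the alkene: C1 with C2, and O4 with C6. Read round the ring of the product `C=CC[N:5]1[CH2:1][C:2](C)(C)[CH2:6][O:4]1`: N5, C1, C2, C6, O4 and back to N5, five atoms in all. C2 now holds four carbons, namely its two methyl groups, C1 and C6. N5 and O4 bear no formal charge in the product, and the N5-O4 bond is drawn single on both sides. The allyl group stays on N5, its double bond drawn unchanged. All of this happens in a single step, and at the saddle point the reacting atoms C1, C2, C6, O4 and N5 form a ring of five atoms.

No structure was relaxed in a solvent: each number there rests on single points at the gas-phase geometries and is set against the gas phase; energies are electronic, at B3LYP-D3(BJ)/def2-SVP, the barrier counted from the complex of the two partners; 0.5 kcal/mol or less counts as about the same. For this ring closure the calculation finds a barrier of 17.8 kcal/mol in the gas phase. The conductor-like model raises the barrier by 1.3 kcal/mol in acetonitrile and raises it by 0.7 kcal/mol in toluene. SMD raises the barrier by 0.8 kcal/mol in acetonitrile and raises it by 0.5 kcal/mol in toluene: the second counts as about the same as in the gas phase. For each solvent the two continuum models, the conductor-like one and SMD, give barriers within 0.5 kcal/mol of each other. The charges are IAO charges. The labelled atoms are C1, N5 and O4 of the nitrone and C2 and C6 of the alkene; at them C1-C2 and O4-C6 are the new bonds, and C1-N5 and C2-C6 each drop to a single bond. At the transition state the labelled atoms bear 0.41 e less charge, signs aside, than at the reactant end of the path. Of every 100 steps computed alike whose labelled atoms bear over 0.10 e less charge, signs aside, at the transition state, acetonitrile in the conductor-like model lowers the barrier in 31, leaves it about the same in 37 and raises it in 32: this step is one of the 32 with the higher barrier; in SMD acetonitrile raises this step's barrier.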